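A: Start with the left side of `CO[C:7]1=[CH:6][C:2](=O)[C@@H:3]1OC(C)(C)C>>CO/[C:7]([CH:6]=[C:2]=O)=[CH:3]/OC(C)(C)C`. C7 carries a methoxy group and is double-bonded to C6, which holds one hydrogen. C2 is a carbonyl carbon bonded to C6. C3 carries a tert-butoxy group and one hydrogen, and it is a stereocentre.

B: How are those four carbons linked?

A: C3 is bonded to both C2 and C7, so a ring closes. That ring has four members.

B: And the right side of the arrow?

A: The ring is gone. The methoxy group stays on C7 and the tert-butoxy group stays on C3. C3 now stands double-bonded to C7. C2 stands double-bonded to both C6 and its oxygen, and C6 hangs on C7 as part of an open chain.

A: As drawn, from left to right, this step is an electrocyclic ring opening of a cyclobutenone to a vinylketene.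

B: Which bonds change, then?

A: C2-C3 breaks. C7-C3 rises to a double bond. C2-C6 rises to a double bond. C6-C7 drops to a single bond.

B: What would one expect from these structures for the height of the barrier?

A: The forecaster pictured a conrotatory opening and mistakenly took the tert-butoxy group on C3 to rotate outward, though the drawn product, with that group cis to the ketene unit, requires inward rotation. It reasoned that the supposed outward rotation would lower the barrier. The methoxy group on C7 should also help by donating into the developing diene. The forecaster argued that this group would stabilise positive character at the central carbon of the new ketene unit, which is probably mistaken, since in the open chain the methoxy group donates towards C3 rather than C2. On the forecaster's premises, the barrier should therefore lie below that of the unsubstituted ring.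

B: And the place of the transition state along the path?

A: The forecaster expected it to lie ahead of the midpoint. It reasoned that a concerted cleavage with simultaneous rotation would reach its transition state early. The ring should still keep its geometry there.

B: One stage or several?

A: The forecaster concluded that a single transition state would carry the whole change. No intermediate and no hidden second event were expected.

B: Then to the calculation. Which energies and which bond orders are we reading?

A: Energies are given in electronic energy at B3LYP-D3(BJ)/def2-SVP in the gas phase, unless something else is named, and a barrier is counted from the minimum at the reactant end of the path. For the bonds, the bond orders are of Wiberg's kind, in the IAO basis.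

B: Look at the bond that breaks. Where along the stretch does it stand midway in its change?

A: C2-C3 is half changed at 48% of the stretch of the path in which the bonds change.

B: And what do the energy and that same bond look like close to the summit?

A: 51% into the stretch of the path in which the bonds change, the electronic energy at B3LYP-D3(BJ)/def2-SVP in the gas phase stands at 30.1 kcal/mol above the minimum at the reactant end of the path; C2-C3 is 2.11 Å long (bond order 0.43).

B: How high is the summit itself?

A: The calculation gives a barrier of 30.3 kcal/mol in electronic energy above the minimum at the reactant end of the path at B3LYP-D3(BJ)/def2-SVP in the gas phase. Beside it stands a barrier of 34.0 kcal/mol in electronic energy above the minimum at the reactant end of the path at ωB97M-V/def2-TZVP//B3LYP-D3(BJ)/def2-SVP in the gas phase.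

B: So what of the height?

A: The blind forecast of 25.0 kcal/mol for the barrier in electronic energy above the minimum at the reactant end of the path at B3LYP-D3(BJ)/def2-SVP in the gas phase came out 5.3 kcal/mol too low.

B: Where on the stretch does the summit sit?

A: The transition state lies at 56% of the stretch of the path in which the bonds change. On its position, the blind forecast that the transition state would be early does not hold: judged by how far the bond changes have come, the transition state is late.

B: Now the shape of the whole path.

A: The forecast that the path would run in one stage holds: along the path the bonds change in one stage.

B: Go to the far side of the summit. What is left of the breaking bond there?

A: 95% into the stretch of the path in which the bonds change, the electronic energy at B3LYP-D3(BJ)/def2-SVP in the gas phase stands at 22.9 kcal/mol above the minimum at the reactant end of the path; C2-C3 is 2.51 Å long (bond order 0.11). The point at 95% of that stretch is not the path's end: its energy stands 22.2 kcal/mol above the minimum at the product end of the path. The step has a reaction energy of 0.7 kcal/mol in electronic energy between the minima at the two ends of the path at B3LYP-D3(BJ)/def2-SVP in the gas phase.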